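Which bonds change in the step `Fc1ccc(-c2cc[c:9]([N+:8]#[C-:3])cc2)cc1>>Fc1ccc(-c2cc[c:9]([C:3]#[N:8])cc2)cc1`, and where does this step stand in its class? The answer starts from the groups on the reacting atoms as drawn. C9 is a carbon of a benzene ring, and the two ring carbons beside it each bear a hydrogen atom. The ring carbon opposite C9 carries a second benzene ring through a single bond, and that second ring has a fluorine atom opposite the link. On the left, C9 bears the isocyano group: N8 is attached to C9, and C3 is the terminal atom, triply bonded to N8 and attached to nothing else. N8 carries a formal positive charge and C3 a formal negative charge. As drawn, from left to right, this step is a rearrangement of an isocyanide to a nitrile. On the right, C9 bears the cyano group: C3 is attached to C9, and N8 is the terminal atom, triply bonded to C3 and attached to nothing else. Neither of these two atoms carries a formal charge on this side. The two molecules are isomers, each with one group on C9, and the group's two atoms stand in opposite order on the two sides. On the product side the new bond is C9-C3, which forms between the ring carbon and the atom that is terminal on the left. C9-N8 breaks, and N8 has C3 as its only neighbour on the right. One bond forms and one breaks, both at C9.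

Electronic energies in the gas phase are used throughout; each reaction energy is taken between the reactant and the product, each at its lowest located minimum; both levels are run on one set of geometries, from B3LYP-D3(BJ)/def2-SVP. This step's reaction energy reads -19.4 kcal/mol at B3LYP-D3(BJ)/def2-SVP and -21.1 kcal/mol at B3LYP-D3(BJ)/def2-TZVP, a shift of -1.7 kcal/mol. For this class (192 counted steps), shifts run from -1.7 kcal/mol to -1.3 kcal/mol in eight cases of ten, with a median of -1.6 kcal/mol; this step, one of those counted, lies at the lower end of that span. For a further step in this class, the class's rule gives its reaction energy at B3LYP-D3(BJ)/def2-TZVP as the one at B3LYP-D3(BJ)/def2-SVP less 1.6 kcal/mol, usually to within 0.3 kcal/mol (how far the span above reaches from its median); it is the shift's spread that the margin measures: how near either level comes to the true value is another matter. This step by the rule: -19.4 kcal/mol less 1.6 kcal/mol comes to -21.0 kcal/mol; at B3LYP-D3(BJ)/def2-TZVP the calculation gives -21.1 kcal/mol, 0.1 kcal/mol away, inside the margin.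

How often such an estimate holds was counted on some computed cases of the class; for further cases it may hold less often.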